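Which groups sit on the reacting atoms of `Cl/[CH:1]=[CH:7]\[CH:6]=[CH2:3].FC[CH:2]=[O:8]>>FC[C@@H:2]1[CH2:3][CH:6]=[CH:7][C@@H:1](Cl)[O:8]1`? A chlorine sits on C1, at one end of the four-carbon chain, and C3 at the other end is a methylene end with no substituent. The chlorine stands cis to the rest of the chain across the double bond C7-C1. The fluoromethyl group sits on C2, the carbonyl carbon, and O8 is the carbonyl oxygen.

As drawn, from left to right, this step is a hetero-Diels-Alder reaction of a diene with a heterodienophile.

What must change in the drawing? C3-C2 forms and C1-O8 forms, so a ring of six atoms closes. C2-O8 drops to a single bond, C7-C1 drops to a single bond, C3-C6 drops to a single bond, and C6-C7 rises to a double bond.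

What barrier should such a step have? The forecaster reasoned that the cis chlorine would turn inward in the reactive conformer. It reasoned that this would raise the barrier. The forecaster argued that the fluoromethyl group would pull electron density from the carbonyl and lower the barrier somewhat. The forecaster thought that the carbonyl would stay a weak dienophile with no Lewis acid present. The forecaster concluded that the barrier would be of the usual height for an aldehyde and a diene.

And what should the step release? The forecaster reasoned that two pi bonds would be traded for two sigma bonds, one of them a strong carbon-oxygen bond. It concluded that the step would release energy, but that the strong carbonyl pi bond should keep the gain below that of an all-carbon case.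

How high is the barrier in the calculation? Here, unless something else is named, an energy here is an electronic energy at ωB97M-V/def2-TZVP on geometries from B3LYP-D3(BJ)/def2-SVP in the gas phase and a barrier is counted from the separated molecules. The calculation arrives at a 28.5 kcal/mol barrier at ωB97M-V/def2-TZVP//B3LYP-D3(BJ)/def2-SVP in the gas phase, in electronic energy, above the separated molecules. The blind forecast of 31.5 kcal/mol for the barrier in electronic energy above the separated molecules at ωB97M-V/def2-TZVP//B3LYP-D3(BJ)/def2-SVP in the gas phase lies 3.0 kcal/mol over the calculated value.

What do other levels make of the same saddle point? On the geometries optimised at B3LYP-D3(BJ)/def2-SVP, the saddle point's and those of the minima on both sides, the barrier in electronic energy above the separated molecules in the gas phase comes to 22.0 kcal/mol at B3LYP-D3(BJ)/def2-SVP, 26.6 kcal/mol at B3LYP-D3(BJ)/def2-TZVP, 24.1 kcal/mol at PBE0-D3(BJ)/def2-TZVP, 29.1 kcal/mol at ωB97X-D/6-311+G(d,p) and 28.5 kcal/mol at ωB97M-V/def2-TZVP. Three of these levels can be set against the one that supplied the geometries. With B3LYP-D3(BJ)/def2-SVP as the reference, B3LYP-D3(BJ)/def2-TZVP//B3LYP-D3(BJ)/def2-SVP gives a barrier, counted from the separated molecules, that is 4.6 kcal/mol higher, in electronic energy in the gas phase. Next, with B3LYP-D3(BJ)/def2-SVP as the reference, PBE0-D3(BJ)/def2-TZVP//B3LYP-D3(BJ)/def2-SVP gives a barrier, counted from the separated molecules, that is 2.1 kcal/mol higher, in electronic energy in the gas phase. Last, with B3LYP-D3(BJ)/def2-SVP as the reference, ωB97X-D/6-311+G(d,p)//B3LYP-D3(BJ)/def2-SVP gives a barrier, counted from the separated molecules, that is 7.1 kcal/mol higher, in electronic energy in the gas phase.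

Where does the step lead? The path closes on a -29.2 kcal/mol reaction energy at ωB97M-V/def2-TZVP//B3LYP-D3(BJ)/def2-SVP in the gas phase, in electronic energy, between the minima at the two ends of the path. Beside it stands a -27.3 kcal/mol reaction energy at B3LYP-D3(BJ)/def2-SVP in the gas phase, in electronic energy, between the minima at the two ends of the path. The calculation also holds a -34.3 kcal/mol reaction energy at ωB97M-V/def2-TZVP//B3LYP-D3(BJ)/def2-SVP in the gas phase, in electronic energy, between the separate, relaxed molecules of the two sides. The blind forecast of -18.0 kcal/mol for the reaction energy in electronic energy between the separate, relaxed molecules of the two sides at ωB97M-V/def2-TZVP//B3LYP-D3(BJ)/def2-SVP in the gas phase lies 16.3 kcal/mol over the calculated value.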